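Start with what is drawn. The aldehyde `[H]/N=C(/N)[CH:5]=[O:6]` carries its formyl carbon C5, doubly bonded to O6, right next to an amidine carbon that bears an imine nitrogen and an amino group. The partner is the plain ether `C[O:4][CH3:1]`, whose oxygen O4 holds two methyl groups; one of them is C1. The product `[H]/N=C(/N)[CH:5]([O:6][CH3:1])[O:4]C` is the dimethyl acetal. To get there O4-C5 forms, C1-O6 forms, C1-O4 breaks, and C5-O6 drops to a single bond. The four reacting atoms C1, O4, C5 and O6 make up a ring of four atoms at the transition state. Nothing else is present: there is no acid, no catalyst, no third molecule.

What would one make of this from the structures alone? The forecaster reasoned that an uncharged ether should be a poor nucleophile and a poor leaving group. It reasoned that a methyl group passing between two oxygens through such a small ring should cost a great deal, so it expected a barrier out of thermal reach. The forecaster thought the amidine group would make C5 somewhat harder to attack, which is probably mistaken, since an amidine bound through its carbon withdraws electrons from C5. Within the methyl transfer, the forecaster expected C1-O4 to change ahead of C1-O6, because it thought the methyl group would have to come free of its old oxygen to bond to the new one. The forecaster judged that the transition state should be late, since it expected the methyl transfer to have gone a long way by then. It also expected the bond changes to be coupled, so that the path would run in one stage.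

Now the computed path, with two conventions up front. On energies, barriers are counted from the complex of the two partners; unless something else is named they are given in electronic energy, in the gas phase, at B3LYP-D3(BJ)/def2-SVP. On bonding, the bond orders are of Wiberg's kind, in the IAO basis.

The place to look on the way up is the methyl carbon C1 and its two oxygens, with the new link from O4 to C5 beside them: 51% into the stretch of the path in which the bonds change, the electronic energy at B3LYP-D3(BJ)/def2-SVP in the gas phase stands at 62.3 kcal/mol above the complex of the two partners; O4-C5 is 1.61 Å long (bond order 0.59), C1-O6 is 2.19 Å long (0.18), C1-O4 is 1.84 Å long (0.66).

Where is the top of the hill? The transition state lies at 63% of the stretch of the path in which the bonds change. At that summit the calculation finds a barrier in electronic energy above the complex of the two partners at B3LYP-D3(BJ)/def2-SVP in the gas phase that comes to 68.4 kcal/mol. A single-point check on the same geometry returns a barrier in electronic energy above the complex of the two partners at ωB97M-V/def2-TZVP//B3LYP-D3(BJ)/def2-SVP in the gas phase that comes to 67.9 kcal/mol. On the height, the blind forecast of 58.0 kcal/mol for the barrier in electronic energy above the complex of the two partners at B3LYP-D3(BJ)/def2-SVP in the gas phase lies 10.4 kcal/mol under the calculated value. As to where the summit sits among the bond changes, the blind forecast that the transition state would be late does not hold: judged by how far the bond changes have come, the transition state is central.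

How do the three bonds stand relative to one another? O4-C5 is half changed at 43% of the stretch of the path in which the bonds change; C1-O4 is half changed at 60% of that stretch; C1-O6 is half changed at 67% of that stretch. For the two bonds at the methyl carbon, the blind forecast that C1-O4 would change before C1-O6 along the path has the numbers leaning its way: they put C1-O4 ahead, though not by enough on every measure for a firm call. The forecast that the path would run in one stage holds: along the path the bonds change in one stage.

What remains is the product end, where the thing to check is the methyl group at its new oxygen O6 and what is left of its tie to O4: 98% into the stretch of the path in which the bonds change, the electronic energy at B3LYP-D3(BJ)/def2-SVP in the gas phase stands at 31.2 kcal/mol above the complex of the two partners; O4-C5 is 1.41 Å long (bond order 0.95), C1-O6 is 1.69 Å long (0.86), C1-O4 is 2.24 Å long (0.05).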